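`[CH:5]#[N+:3][NH-:2].CCOC(=O)[C:4]1=[CH:9]CCCC1`

Let us start at the board with what sits on the reacting atoms. On the ring, C4 carries the ester group and C9 carries one hydrogen, and a double bond joins the two. On the other molecule, C5 carries one hydrogen, N2 carries one hydrogen and the negative charge, and N3 between them carries the positive charge. Here is the step: `[CH:5]#[N+:3][NH-:2].CCOC(=O)[C:4]1=[CH:9]CCCC1>>CCOC(=O)[C@@:4]12CCCC[C@@H:9]1[NH:2][N:3]=[CH:5]2`. As drawn, from left to right, this step is a 1,3-dipolar cycloaddition of a nitrile imine to an alkene.

Reading across, C5-C4 and N2-C9 are the two new bonds, and they close a ring of five atoms fused to the six-membered ring. C4-C9 drops to a single bond, and C5-N3 is drawn triple on the left and double on the right.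

The forecaster reasoned that the nitrile imine would act as the electron-rich partner. The forecaster thought the ester group would lower the barrier relative to an unactivated alkene. It expected a fully substituted C4 and the ring around the alkene to raise the barrier again. The forecaster reasoned that a high-energy linear dipole and a carbon-carbon pi bond would give way to two sigma bonds and a carbon-nitrogen double bond, so it expected the reaction energy to be strongly negative. It expected the quaternary centre, the ring fusion and the lost conjugation of the ester group to take some of that back.

To put numbers on all this, unless the sentence names something else, read every energy as electronic energy at ωB97M-V/def2-TZVP on geometries from B3LYP-D3(BJ)/def2-SVP in the gas phase and every barrier as measured from the separated molecules. The calculation finds a barrier that comes to 7.7 kcal/mol in electronic energy above the separated molecules at ωB97M-V/def2-TZVP//B3LYP-D3(BJ)/def2-SVP in the gas phase. As to the climb itself, the blind forecast of 12.0 kcal/mol for the barrier in electronic energy above the separated molecules at ωB97M-V/def2-TZVP//B3LYP-D3(BJ)/def2-SVP in the gas phase was 4.3 kcal/mol too high.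

Now we walk through the kinds of energy for this same saddle point. Adding zero-point motion, we write a barrier that comes to 9.2 kcal/mol in electronic energy with zero-point energy above the separated molecules at ωB97M-V/def2-TZVP//B3LYP-D3(BJ)/def2-SVP in the gas phase. The enthalpy of activation is the difference in enthalpy between the saddle point and the starting molecules, with zero-point and thermal energy included. On the board that is a barrier that comes to 8.5 kcal/mol in enthalpy above the separated molecules at ωB97M-V/def2-TZVP//B3LYP-D3(BJ)/def2-SVP in the gas phase. Next comes a barrier that comes to 21.3 kcal/mol in free energy (harmonic, 1 atm) above the separated molecules at ωB97M-V/def2-TZVP//B3LYP-D3(BJ)/def2-SVP in the gas phase. Beside it we write a barrier that comes to 21.6 kcal/mol in free energy (low modes after Grimme, 1 atm) above the separated molecules at ωB97M-V/def2-TZVP//B3LYP-D3(BJ)/def2-SVP in the gas phase. Changing the standard state, we arrive at a barrier that comes to 19.4 kcal/mol in free energy (harmonic, 1 M) above the separated molecules at ωB97M-V/def2-TZVP//B3LYP-D3(BJ)/def2-SVP in the gas phase, and next to that stands a barrier that comes to 19.7 kcal/mol in free energy (low modes after Grimme, 1 M) above the separated molecules at ωB97M-V/def2-TZVP//B3LYP-D3(BJ)/def2-SVP in the gas phase.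

Where does the count begin? Moving the start to the complex, we get a barrier that comes to 15.4 kcal/mol in electronic energy above the complex of the two partners at ωB97M-V/def2-TZVP//B3LYP-D3(BJ)/def2-SVP in the gas phase. From that same start we also write a barrier that comes to 17.7 kcal/mol in free energy (harmonic, 1 M) above the complex of the two partners at ωB97M-V/def2-TZVP//B3LYP-D3(BJ)/def2-SVP in the gas phase. How far apart do the two starting points lie? Counted from the complex of the two partners the barrier in electronic energy at B3LYP-D3(BJ)/def2-SVP in the gas phase is 10.3 kcal/mol higher than counted from the separated molecules. One caution: in a basis of this size each partner borrows the other's basis functions once the two are close, which lowers the complex and the transition state by a few kcal/mol against the separated molecules (basis-set superposition).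

Now to where the step leads. The path shows a -43.5 kcal/mol reaction energy in electronic energy between the minima at the two ends of the path at B3LYP-D3(BJ)/def2-SVP in the gas phase. The step has a -52.3 kcal/mol reaction energy in electronic energy between the minima at the two ends of the path at ωB97M-V/def2-TZVP//B3LYP-D3(BJ)/def2-SVP in the gas phase. The calculation adds a -65.8 kcal/mol reaction energy in electronic energy between the separate, relaxed molecules of the two sides at ωB97M-V/def2-TZVP//B3LYP-D3(BJ)/def2-SVP in the gas phase. The blind forecast of -52.0 kcal/mol for the reaction energy in electronic energy between the separate, relaxed molecules of the two sides at ωB97M-V/def2-TZVP//B3LYP-D3(BJ)/def2-SVP in the gas phase was 13.8 kcal/mol too high.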